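In `N#CC[N:9]=[N+:6]=[N-:4].N#C[C:2]#[CH:1]>>N#CC[n:9]1[n:6][n:4][cH:1][c:2]1C#N` two bonds have to be made, N9-C2 and N4-C1, and none has to be broken outright: C2-C1 and N6-N4 remain as bonds between the same atoms in the product. As drawn, from left to right, this step is a 1,3-dipolar cycloaddition of an azide to an alkyne.

The azide is `N#CC[N:9]=[N+:6]=[N-:4]`. Its three nitrogen atoms form an unbranched chain, running N9, N6, N4. The formal positive charge stands on the central atom, N6, and the formal negative charge on the outer atom, N4, while N9 carries no formal charge. N9 is the one nitrogen attached to carbon: it bears a methylene group, and that methylene group carries a cyano group. N4 has no substituent.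

The alkyne is `N#C[C:2]#[CH:1]`. C2-C1 is its carbon-carbon triple bond. C1 bears one hydrogen, and C2 bears a cyano group. Each reactant thus brings one cyano group, and neither of these groups has a bond on the list of those that change.

The reaction as drawn pairs the two substituted atoms, N9 with C2, and the two atoms at the other ends, N4 with C1.

The product is `N#CC[n:9]1[n:6][n:4][cH:1][c:2]1C#N`. What is new in it is a five-membered ring of three nitrogen atoms and two carbon atoms. In that ring N9 bears the methylene group with its cyano group, C2 bears the other cyano group, and C1 bears its hydrogen, with the substituted atoms N9 and C2 now direct neighbours. The formal charges of the azide are gone.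

Electronic energies in the gas phase, barriers from the separated molecules; both levels on geometries from B3LYP-D3(BJ)/def2-SVP. This step's barrier reads 19.5 kcal/mol at M06-2X/def2-TZVP and 17.2 kcal/mol at ωB97M-V/def2-TZVP, a move by -2.3 kcal/mol. Over 125 steps of the class, computed alike, that change has a median of -2.7 kcal/mol; its middle eight tenths run from -3.2 kcal/mol to -2.3 kcal/mol: this step lies at the upper edge of that span. For a next step of this class computed alike: add the class's median to the barrier at M06-2X/def2-TZVP and allow for 0.5 kcal/mol: so near the sum came to the barrier at ωB97M-V/def2-TZVP in eight of ten or more of these steps. Held against this step: the sum, 16.8 kcal/mol, lies 0.4 kcal/mol from the barrier at ωB97M-V/def2-TZVP, 17.2 kcal/mol: inside the allowance.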